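The question: in the step `COC(=O)[C:6](/[CH:5]=[N:9]/C)=[N+:1]=[N-:7]>>COC(=O)[c:6]1[cH:5][n:9](C)[n:7][n:1]1`, which bonds change between which atoms, and what barrier does the calculation give for it?

The step drawn here, read from left to right, is a ring closure of an alpha-diazoimine to a 1,2,3-triazole.

One bond has to be made, N9-N7, and no bond is drawn as broken. N9 is the imine nitrogen and N7 the terminal nitrogen of the diazo group, so the new bond joins the two ends of an open chain that runs N7, N1, C6, C5, N9. In the reactant `C/[N:9]=[CH:5]/[C:6](=[N+:1]=[N-:7])C(=O)OC`, C6 is the diazo carbon and carries the ester group. N1 is the central diazo nitrogen with a formal positive charge, and N7 has a formal negative charge. C5 is the imine carbon and bears one hydrogen; N9 bears a methyl group. In the product `COC(=O)[c:6]1[cH:5][n:9](C)[n:7][n:1]1`, N9-C5 and C6-N1 drop to single bonds and C5-C6 gains double-bond character. The new five-membered ring holds C6, C5, N9, N7 and N1, the formal charges are gone, and N9 now has three bonds: to C5, to N7 and to its methyl group.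

Electronic energies in the gas phase, barriers from the reactant at its lowest located minimum; both levels on geometries from B3LYP-D3(BJ)/def2-SVP. At M06-2X/def2-TZVP this step's barrier is 12.0 kcal/mol, at ωB97M-V/def2-TZVP 9.6 kcal/mol: a move by -2.4 kcal/mol. Computed alike, 92 steps of its class show a median move of -2.4 kcal/mol; between -3.0 kcal/mol and -2.0 kcal/mol fall eight of ten moves: this step lies inside that span. Take what M06-2X/def2-TZVP gives for the barrier of a next step computed alike, add the class's median, and the result estimates the ωB97M-V/def2-TZVP barrier within an allowance of 0.6 kcal/mol: among the steps counted the allowance covered eight of ten or more. If nothing is added, this step's barrier at M06-2X/def2-TZVP is 2.4 kcal/mol off the one at ωB97M-V/def2-TZVP; the median puts the sum at 9.6 kcal/mol, a distance of 0.0 kcal/mol: within the allowance. This step belongs to the 92 steps counted.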